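Notes on one step. What the forecaster could see: the two structures, which bonds change, the level, the medium and what was asked. What it could not see: any number from the calculation.

The step as drawn, with labels: `c1(cc(C)cc(c1Oc1c(c(O)cc(C)c1)O)Oc1c(O)[cH:10][c:8]([cH:3][c:11]1[O:2][C:9]([CH:4]=[CH2:1])(C)C)C)O>>Oc1cc(C)cc(Oc2c(cc(C)cc2O)OC2[C:11]([C@H:3]([CH2:1][CH:4]=[C:9](C)C)[C:8](C)=[CH:10]C=2O)=[O:2])c1O`

The reaction is the Claisen rearrangement of an allyl aryl ether.

Reading the left side: O2 links ring carbon C11 to C9. C9 carries two methyl groups and the vinyl group made of C4 and C1. C11 is bonded to C3, which carries a hydrogen, and C3 is bonded to C8, which carries a methyl group. Reading the right side: C1 is bonded to C3, O2 is a carbonyl oxygen on C11, and C9 and O2 are no longer bonded. C1-C3 forms and C9-O2 breaks. C1-C4 turns into a single bond and C4-C9 becomes a double bond. In the ring, C8-C10 becomes double.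

The forecaster reasoned that the ring would pay an energy price for giving up its intact ring bonding at the saddle point. It reasoned that the two methyl groups on C9 would weaken the breaking bond. It also expected them to stabilise a partial positive charge on the fragment of C9, C4 and C1. The forecaster thought the aryloxy group on the other ortho carbon should help slightly. It expected the methyl on C8 to add only a small penalty. The forecaster concluded that these effects would pull the barrier down.

For the geometry, the forecaster expected a dissociative transition state, all the more with a tertiary C9. It expected bond breaking to outrun bond making, so C9-O2 should be well stretched. The forecaster expected C1-C3 to stay long. It argued that a stabilised allyl fragment would need less bonding to the ring, and it thought the two methyl groups would favour a looser structure.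

The source of structures and energies is OrbMol v2, a neural network potential. A note for the numbers: the scale is gas-phase electronic energy, from the minimum on the reactant side, save where noted.

The step costs a barrier of 31.6 kcal/mol. The blind guess of 31.0 kcal/mol for the barrier proved 0.6 kcal/mol too low. Next comes a reaction energy that comes to -0.7 kcal/mol from start to end of the path. The path began from a single initial conformer.

Now the bonds: the bond orders are Wiberg values, computed with GFN2-xTB. The saddle point shows C1-C3 with a bond order of 0.30 at the saddle and C9-O2 with a bond order of 0.27. Inside the ring sit C11-C3 with a bond order of 1.20, C3-C8 with a bond order of 1.26 and C8-C10 with a bond order of 1.54. The allyl unit has C1-C4 with a bond order of 1.52 and C4-C9 with a bond order of 1.38, and beside them stands O2-C11 with a bond order of 1.42.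

Now the lengths. The optimised structures have a C9-O2 distance of 1.46 Å at the start of the path and C9-O2 measuring 2.12 Å at the transition state. The forecast of 2.30 Å for C9-O2 turned out 0.18 Å too long. For the bond that forms, the calculation returns a C1-C3 distance of 1.57 Å at the end of the path and C1-C3 measuring 2.22 Å at the transition state. The guess of 2.45 Å for C1-C3 was 0.23 Å too long. The potential mimics ωB97M-V in def2-TZVPD. A fit to DFT on like steps lowered the energy of the saddle point by three tenths of a kcal/mol.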